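The bonds to make and break are in this drawing: `CCOc1ccc[c:5]([O:4][C:9](C)=[S:6])c1>>CCOc1ccc[c:5]([S:6][C:9](C)=[O:4])c1`. C5-S6 forms and C5-O4 breaks. The step drawn here, read from left to right, is a 1,3 shift of an aryl group from oxygen to sulfur in O-aryl thiono compounds. I read the left side like this: ring carbon C5 carries O4, O4 is joined to C9, and C9 carries a methyl group and a double bond to S6. On the right side, S6 sits on C5 and C9 carries the double bond to O4. So O4-C9 rises to a double bond and C9-S6 drops to a single bond. The ethoxy group stays in its place on the ring on both sides of the arrow.

The saddle point and the minima on both sides were optimised at B3LYP-D3(BJ)/def2-SVP in the gas phase. Every other level here is a single point on those structures, with the atoms left where they are. Two things are open for anyone planning around this step. How high is the barrier? And how much does that number differ from one level to the next?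

What follows is electronic energy at B3LYP-D3(BJ)/def2-SVP in the gas phase, with each barrier counted from the reactant at its lowest located minimum, wherever nothing else is named. The step carries a 43.0 kcal/mol barrier at B3LYP-D3(BJ)/def2-SVP in the gas phase, in electronic energy, above the reactant at its lowest located minimum. The first single point uses another basis set alone, and it comes to a 42.3 kcal/mol barrier at B3LYP-D3(BJ)/6-31G(d)//B3LYP-D3(BJ)/def2-SVP in the gas phase, in electronic energy, above the reactant at its lowest located minimum. A new functional enters next, and its first level gives a 47.3 kcal/mol barrier at M06-2X/6-311+G(d,p)//B3LYP-D3(BJ)/def2-SVP in the gas phase, in electronic energy, above the reactant at its lowest located minimum. Its partner, with another basis set, gives a 48.0 kcal/mol barrier at M06-2X/def2-TZVP//B3LYP-D3(BJ)/def2-SVP in the gas phase, in electronic energy, above the reactant at its lowest located minimum. The last two levels keep the basis set of that partner and each brings its own functional. One of them comes to a 45.2 kcal/mol barrier at ωB97M-V/def2-TZVP//B3LYP-D3(BJ)/def2-SVP in the gas phase, in electronic energy, above the reactant at its lowest located minimum. The other comes to a 45.5 kcal/mol barrier at ωB97X-D/def2-TZVP//B3LYP-D3(BJ)/def2-SVP in the gas phase, in electronic energy, above the reactant at its lowest located minimum.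

Now the two ends of the path, in the same order of levels. The geometry's own level has a reaction energy of -11.1 kcal/mol at B3LYP-D3(BJ)/def2-SVP in the gas phase, in electronic energy, between the reactant and the product, each at its lowest located minimum. Next in the row stands a reaction energy of -10.4 kcal/mol at B3LYP-D3(BJ)/6-31G(d)//B3LYP-D3(BJ)/def2-SVP in the gas phase, in electronic energy, between the reactant and the product, each at its lowest located minimum. After that comes a reaction energy of -10.7 kcal/mol at M06-2X/6-311+G(d,p)//B3LYP-D3(BJ)/def2-SVP in the gas phase, in electronic energy, between the reactant and the product, each at its lowest located minimum. Its partner has a reaction energy of -10.9 kcal/mol at M06-2X/def2-TZVP//B3LYP-D3(BJ)/def2-SVP in the gas phase, in electronic energy, between the reactant and the product, each at its lowest located minimum. The last pair opens with a reaction energy of -11.9 kcal/mol at ωB97M-V/def2-TZVP//B3LYP-D3(BJ)/def2-SVP in the gas phase, in electronic energy, between the reactant and the product, each at its lowest located minimum. It closes with a reaction energy of -12.6 kcal/mol at ωB97X-D/def2-TZVP//B3LYP-D3(BJ)/def2-SVP in the gas phase, in electronic energy, between the reactant and the product, each at its lowest located minimum.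

Back to the barrier, since that is the number I plan around, with each level set beside the geometry's own. With the change of basis set, from B3LYP-D3(BJ)/def2-SVP to B3LYP-D3(BJ)/6-31G(d)//B3LYP-D3(BJ)/def2-SVP the barrier, counted from the reactant at its lowest located minimum, moves by 0.7 kcal/mol: the two values count as about the same; both barriers are in electronic energy in the gas phase. For the next level in the row, from B3LYP-D3(BJ)/def2-SVP to M06-2X/6-311+G(d,p)//B3LYP-D3(BJ)/def2-SVP the barrier, counted from the reactant at its lowest located minimum, rises by 4.3 kcal/mol; both barriers are in electronic energy in the gas phase. For its partner, from B3LYP-D3(BJ)/def2-SVP to M06-2X/def2-TZVP//B3LYP-D3(BJ)/def2-SVP the barrier, counted from the reactant at its lowest located minimum, rises by 5.0 kcal/mol; both barriers are in electronic energy in the gas phase. Then, for the next functional, from B3LYP-D3(BJ)/def2-SVP to ωB97M-V/def2-TZVP//B3LYP-D3(BJ)/def2-SVP the barrier, counted from the reactant at its lowest located minimum, rises by 2.2 kcal/mol; both barriers are in electronic energy in the gas phase. And for the final level, from B3LYP-D3(BJ)/def2-SVP to ωB97X-D/def2-TZVP//B3LYP-D3(BJ)/def2-SVP the barrier, counted from the reactant at its lowest located minimum, rises by 2.5 kcal/mol; both barriers are in electronic energy in the gas phase.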